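For this step, `CCOC(=O)[C@@H]1C(=O)C=C(Nc2ccc(N3CC[N:7](CC)CC3)cc2)C[C@H]1c1ccccc1.[CH3:5][Cl:2]>>CCOC(=O)[C@@H]1C(=O)C=C(Nc2ccc(N3CC[N+:7](CC)([CH3:5])CC3)cc2)C[C@H]1c1ccccc1.[Cl-:2]`, how high is the barrier, and how long are the two changing bonds at the transition state?

Seeing these structures, the forecaster thought that N7 would attack C5 from the back side and push chloride out. The step drawn here, read from left to right, is a displacement of halide from an alkyl halide by a tertiary amine. Let us read the drawing together first. The substrate holds a piperazine ring; one ring nitrogen, N7, carries an ethyl group, and the other ring nitrogen carries an aryl ring. N7-C5 forms and C5-Cl2 breaks. In the product N7 bears a positive formal charge, and chloride stands apart as an anion.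

Now let me retell the forecaster's reasoning. The forecaster judged N7 a fairly good nucleophile because its ethyl group and two ring carbons supply electron density. It thought that a methyl group should be fairly open to attack. The forecaster reasoned that two neutral partners must become a cation and an anion with no solvent to stabilize them. The forecaster thought the distant aryl ring and the enaminone unit could stabilize the developing charges through induction and dispersion. It also reasoned that the free energy barrier should stay close to the electronic barrier. The forecaster reasoned that considerable charge must develop before chloride can depart, so it expected C5-Cl2 to be stretched substantially at the transition state. It expected N7-C5 to be fairly advanced there and to remain longer than a finished bond.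

Now for the calculation, one item at a time. OrbMol v2 is a neural network potential trained on ωB97M-V/def2-TZVPD energies and forces; only one starting conformer was followed. Unless the sentence names something else, read every energy as free energy (low modes after Grimme, 1 atm) from OrbMol v2 in the gas phase and every barrier as measured from the complex of the two partners.

Take the height first. The step has a barrier that comes to 35.5 kcal/mol. The blind forecast of 25.0 kcal/mol for the barrier was 10.5 kcal/mol too low.

Next come the two changing bonds. The bond orders are of Wiberg's kind from GFN2-xTB and the charges are GFN2-xTB charges, on the potential's geometries. The saddle point shows N7-C5 with a bond order of 0.42 at the transition state and C5-Cl2 with a bond order of 0.49.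

Now the lengths, beginning with the bond that forms. Picture by picture, the calculation has N7-C5 at 1.50 Å at the product end of the path. The optimised structure of the saddle point has N7-C5 at 1.97 Å at the transition state. The forecast of 1.98 Å for N7-C5 was 0.01 Å too long, which counts as a hit.

Turn last to the bond that breaks. Here the calculation has C5-Cl2 at 1.79 Å at the reactant end of the path, beside C5-Cl2 at 2.37 Å at the transition state. The forecast of 2.40 Å for C5-Cl2 was 0.03 Å too long, which counts as a hit.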